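`N[C:4](N)([C-:8]=[NH2+:1])[C:5](=O)O`

Three atoms make the ring where everything happens: C4, C5 and C8. At the saddle point these reacting atoms form a ring of three atoms. Let me see what the ring does.

I start from `N[C:4](N)([C-:8]=[NH2+:1])[C:5](=O)O`. C4 carries two amino groups, the carboxyl carbon C5, and C8. C8 is drawn with a negative charge and a double bond to N1, which is drawn with the positive charge. The product is `N[C:4](N)=[C:8]([C:5](=O)O)[NH2:1]`. There the carboxyl group sits on C8. So the carboxyl group moves from one carbon to its neighbour. C5-C4 breaks. C5-C8 forms. C8-C4 rises to a double bond. C8-N1 drops to a single bond, and both formal charges are gone in the drawing. I commit to that: a shift of the carboxyl group across C4 and C8, through the three-membered ring.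

Now the energy. A convention comes before any number: energies are given in electronic energy at B3LYP-D3(BJ)/def2-SVP in the gas phase, unless something else is named, and a barrier is counted from the minimum at the reactant end of the path. The geometries come from that same level. The other levels are single points on them.

What do I want to know? How high is the barrier at the geometry's own level? What do the other two functionals, with their own basis set, give for the same saddle point? Which way does each one move the number, and by how much?

Barriers. The calculation gives a barrier of 17.1 kcal/mol in electronic energy above the minimum at the reactant end of the path at B3LYP-D3(BJ)/def2-SVP in the gas phase. Next functional: the calculation gives a barrier of 19.4 kcal/mol in electronic energy above the minimum at the reactant end of the path at M06-2X/def2-TZVP//B3LYP-D3(BJ)/def2-SVP in the gas phase. Then the third, for which the calculation gives a barrier of 21.0 kcal/mol in electronic energy above the minimum at the reactant end of the path at ωB97M-V/def2-TZVP//B3LYP-D3(BJ)/def2-SVP in the gas phase.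

Reaction energies, same order. For the carboxyl shift the calculation gives a reaction energy of -56.6 kcal/mol in electronic energy between the minima at the two ends of the path at B3LYP-D3(BJ)/def2-SVP in the gas phase. The second level yields a reaction energy of -52.1 kcal/mol in electronic energy between the minima at the two ends of the path at M06-2X/def2-TZVP//B3LYP-D3(BJ)/def2-SVP in the gas phase. The third yields a reaction energy of -49.7 kcal/mol in electronic energy between the minima at the two ends of the path at ωB97M-V/def2-TZVP//B3LYP-D3(BJ)/def2-SVP in the gas phase.

Now the shifts against the geometry's own level. According to the calculation, going from B3LYP-D3(BJ)/def2-SVP to M06-2X/def2-TZVP//B3LYP-D3(BJ)/def2-SVP, in electronic energy in the gas phase, raises the barrier, counted from the minimum at the reactant end of the path, by 2.4 kcal/mol. And for the other functional, going from B3LYP-D3(BJ)/def2-SVP to ωB97M-V/def2-TZVP//B3LYP-D3(BJ)/def2-SVP, in electronic energy in the gas phase, raises the barrier, counted from the minimum at the reactant end of the path, by 4.0 kcal/mol.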